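Here is the reaction as drawn; as you read it, note which groups sit on or next to the reacting atoms: `O=C(C(F)(F)F)[C:13]1=[CH:4][CH2:12][CH2:7][CH:9]=[CH:2]1.O=C1OC(=O)[CH:11]=[CH:1]1>>O=C(C(F)(F)F)[c:13]1[cH:4][cH:12][cH:7][cH:9][cH:2]1.O=C1OC(=O)[CH2:11][CH2:1]1`. As drawn, from left to right, this step is a transfer of two hydrogens from a dihydroarene to an alkene, drawn as one step.

What do you have on the left? One molecule is a six-membered carbon ring with two double bonds, C13-C4 and C9-C2. C13 carries the single substituent of that ring: a ketone carbonyl whose other side bears a trifluoromethyl group. C4 and C2 are the ring neighbours of C13, and each has one hydrogen. C9 also has one hydrogen. The two remaining ring carbons, C12 and C7, are saturated and bonded to each other. C12 bears H12 and a second hydrogen, and C7 bears H7 and a second hydrogen. Where is the ketone group relative to these two carbons? It stands on neither: C4 lies between C13 and C12, while C9 and C2 lie between C7 and C13.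

The other molecule is maleic anhydride, a five-membered ring of four carbons and one oxygen. C1 and C11 are joined by a double bond. Each bears one hydrogen and one carbonyl group of the anhydride, and the ring oxygen links those two carbonyl carbons.

Which bonds have to change? Two carbon-hydrogen bonds break, H12-C12 and C7-H7. Two new ones form, H12-C1 and H7-C11. C1-C11 drops to a single bond. In the six-membered ring, C12-C7, C12-C4, C7-C9 and C13-C2 gain double-bond character, while C9-C2 and C13-C4 go down in order from drawn double bonds to bonds of a benzene ring.

And what is new on the right? You now have a benzene ring with the ketone group on C13, and succinic anhydride, whose saturated ring has two hydrogens on each of C1 and C11.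

Counted from the separated molecules; in this class two molecules meet at the saddle point; all at B3LYP-D3(BJ)/def2-SVP, geometries and harmonic frequencies too, as ideal gases at 298.15 K and 1 atm each. A Gibbs free energy of activation adds to the electronic barrier the changes in zero-point energy, thermal enthalpy and, times minus the temperature, entropy. The barrier goes from 18.2 kcal/mol in electronic energy to 27.0 kcal/mol in free energy: by +8.8 kcal/mol. Two molecules become one unit at the saddle point, so free motion turns into vibration: the entropy term alone comes to +12.7 kcal/mol. Four in five of 33 counted reactions of the class show a correction from +8.5 kcal/mol to +9.8 kcal/mol, median +8.8 kcal/mol; here it lies inside that range. What to try on a further reaction of the class: add 8.8 kcal/mol, allow a margin of 1.0 kcal/mol; at least four cases in five stayed inside that. For this reaction the sum is 27.0 kcal/mol, the computed barrier 27.0 kcal/mol: a gap of 0.0 kcal/mol, inside the margin.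

How often such an estimate holds was counted on some computed cases of the class; for further cases it may hold less often.

With the geometries unchanged, a better level, ωB97M-V/def2-TZVP, gives this step an electronic barrier of 30.1 kcal/mol.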